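The bonds to be made and broken are read off the labelled reaction `O=c1o[cH:6][cH:3][cH:5][cH:8]1.C[C:1](C)=[CH:9]C#N>>C[C:1]1(C)[C@H:8]2C(=O)O[C@H:6]([CH:3]=[CH:5]2)[C@@H:9]1C#N`. As drawn, from left to right, this step is a Diels-Alder reaction of a 2-pyrone with an alkene. Two bonds form, C8-C1 and C6-C9, and every other change is one of bond order. The pyrone `O=c1[cH:8][cH:5][cH:3][cH:6]o1` is a six-membered ring of five carbons and one oxygen. One of those carbons is a carbonyl carbon, and the other four, C8, C5, C3 and C6, run as a chain from the carbonyl carbon round to the ring oxygen. Written with localised bonds, this chain has double bonds at C8-C5 and C3-C6, joined by the single bond C5-C3. At its ends, C8 carries one hydrogen and is bonded to the carbonyl carbon, and C6 carries one hydrogen and is bonded to the ring oxygen. The alkene `C[C:1](C)=[CH:9]C#N` has its double bond between C1 and C9. C1 bears two methyl groups and no hydrogen, and C9 bears one hydrogen and the cyano group. As drawn, the chain end beside the carbonyl carbon bonds to the carbon with the two methyl groups, and the end beside the ring oxygen bonds to the carbon with the cyano group. C8-C5, C3-C6 and C1-C9 each drop to a single bond, and C5-C3 rises to a double bond. In the product `C[C:1]1(C)[C@@H:8]2[CH:5]=[CH:3][C@@H:6](OC2=O)[C@@H:9]1C#N`, a new ring of six carbons runs through C8, C1, C9, C6, C3 and C5, and C8 and C6 are bridgeheads joined by three two-atom bridges: the ester group, C5-C3 and C1-C9. C1 now bears four carbon substituents, and the product is drawn with defined configuration at C8, C6 and C9. On geometries from B3LYP-D3(BJ)/def2-SVP throughout: electronic energies in the gas phase, with barriers from the separated molecules. This step's barrier is 31.6 kcal/mol at B3LYP/def2-SVP and 18.7 kcal/mol at B3LYP-D3(BJ)/def2-SVP: it moves by -12.9 kcal/mol. The class's own record, 31 steps computed alike: a median move of -12.5 kcal/mol, eight of ten from -13.8 kcal/mol to -11.2 kcal/mol: this step lies inside that span. The barrier at B3LYP/def2-SVP with the class's median added came within 1.3 kcal/mol of the barrier at B3LYP-D3(BJ)/def2-SVP in eight of ten or more of these steps: allow for as much on a next step of the class. Tried on this step: 19.1 kcal/mol expected, 18.7 kcal/mol found at B3LYP-D3(BJ)/def2-SVP: off by 0.4 kcal/mol, inside the allowance.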